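Let us put the step on the board: `O=[N+]([O-])/[CH:5]=[CH:3]/[CH:2]=[CH2:6].c1coc(C[CH:9]=[O:7])c1>>O=[N+]([O-])[C@H:5]1[CH:3]=[CH:2][CH2:6][C@H:9](Cc2ccco2)[O:7]1`.

The nitro group sits on C5, at one end of a chain of four carbons. Next to C5 stands C3, then C2, with C6 as the bare methylene end. In the partner, C9 is the aldehyde carbon, double-bonded to O7 and carrying one hydrogen and a methylene group linked to a furan ring.

Now we read across the arrow. Two bonds form, C6-C9 and C5-O7, and the product carries a six-membered ring that holds one oxygen. C5 keeps the nitro group and now also bears O7, while C9 keeps its furan-bearing methylene group. C9-O7 drops to a single bond, C3-C5 drops to a single bond, C6-C2 drops to a single bond, and C2-C3 rises to a double bond. The step drawn here, read from left to right, is a hetero-Diels-Alder reaction of a diene with a heterodienophile.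

We take the saddle point and the minima on both sides as optimised at B3LYP-D3(BJ)/def2-SVP in the gas phase, and every other level is a single point on those geometries. At the saddle point the reacting atoms form a ring of six atoms, and the shape is exo.

So what do we want to ask of this saddle point? How high does it stand? What number does each of the other levels put on it? What do the levels give for the reaction energy?

Unless something else is named, barriers are counted from the separated molecules and given in electronic energy, in the gas phase, at B3LYP-D3(BJ)/def2-SVP. Our starting number is a barrier of 23.2 kcal/mol above the separated molecules, in electronic energy at B3LYP-D3(BJ)/def2-SVP in the gas phase. Next on the board goes a barrier of 30.7 kcal/mol above the separated molecules, in electronic energy at B3LYP/6-31G(d)//B3LYP-D3(BJ)/def2-SVP in the gas phase. Beside it we write a barrier of 21.2 kcal/mol above the separated molecules, in electronic energy at PBE0-D3(BJ)/def2-SVP//B3LYP-D3(BJ)/def2-SVP in the gas phase.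

Now for the product side of the step. We begin this column with a -31.8 kcal/mol reaction energy between the separate, relaxed molecules of the two sides, in electronic energy at B3LYP-D3(BJ)/def2-SVP in the gas phase. Under it comes a -24.0 kcal/mol reaction energy between the separate, relaxed molecules of the two sides, in electronic energy at B3LYP/6-31G(d)//B3LYP-D3(BJ)/def2-SVP in the gas phase. The column closes with a -40.2 kcal/mol reaction energy between the separate, relaxed molecules of the two sides, in electronic energy at PBE0-D3(BJ)/def2-SVP//B3LYP-D3(BJ)/def2-SVP in the gas phase.

That leaves the shifts of the barrier, each taken against the level of the geometry and in the order we have kept so far. In electronic energy in the gas phase, the change from B3LYP-D3(BJ)/def2-SVP to B3LYP/6-31G(d)//B3LYP-D3(BJ)/def2-SVP raises the barrier, counted from the separated molecules, by 7.5 kcal/mol. For the remaining level on the board, in electronic energy in the gas phase, the change from B3LYP-D3(BJ)/def2-SVP to PBE0-D3(BJ)/def2-SVP//B3LYP-D3(BJ)/def2-SVP lowers the barrier, counted from the separated molecules, by 2.0 kcal/mol.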